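How does the ketene `O=C=CBr` join the aldehyde `O=CC(F)(F)F` to give `O=C1O[C@@H](C(F)(F)F)[C@H]1Br`, and how high is the barrier on the way?

Let us start with what the drawings tell us. In `O=[C:3]=[CH:1]Br` the bromine sits on C1, and C1 is doubly bonded to the central carbon C3, which carries the ketene oxygen. In `FC(F)(F)[CH:2]=[O:5]` the trifluoromethyl group sits on C2, and C2 is doubly bonded to O5. Each of C1 and C2 also carries one hydrogen. Now look at the other end of the reaction. The product holds a four-membered ring. Going round it, we meet C1, C2, O5 and C3, in that order. The bromine stays on C1, and the trifluoromethyl group stays on C2. Two bonds form, C1-C2 and C3-O5. Meanwhile C1-C3 drops to a single bond, and C2-O5 drops to a single bond.

So what might one expect from these structures, with no calculation at hand? The forecaster reasoned that the central carbon C3 would be strongly electrophilic and that O5 would be the natural nucleophile toward it. It argued that the trifluoromethyl group would make C2 very electrophilic, so that C1 would be well placed to attack C2 once O5 had committed. The forecaster expected C3-O5 to develop first and C1-C2 to form largely past the saddle point. The forecaster reasoned that this second bond would close in one smooth sweep with no intermediate, and it concluded that the path would run in one stage. The forecaster pictured a saddle point with the carbon-oxygen bond well advanced and the carbon-carbon distance still long, and it judged this transition state to be central. The forecaster also judged the height of the barrier from the electron-poor aldehyde and the bromine on the ketene.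

Now let us walk along the path from the reactant end to the product end. Before any energy appears, two conventions need saying. Unless something else is named, an energy here is an electronic energy at B3LYP-D3(BJ)/def2-SVP in the gas phase, and a barrier is counted from the complex of the two partners. For the bonds, bond orders are Wiberg bond orders in the IAO basis.

The first thing to locate is the saddle point. Where does the transition state lie? The transition state lies at 38% of the stretch of the path in which the bonds change. Look at that spot at the two contacts that become the new bonds, C1-C2 and C3-O5. 38% into the stretch of the path in which the bonds change, the electronic energy at B3LYP-D3(BJ)/def2-SVP in the gas phase stands at 17.8 kcal/mol above the complex of the two partners; C1-C2 is 2.06 Å long (bond order 0.39), C3-O5 is 2.12 Å long (0.21). The forecaster's picture of a saddle point with the carbon-oxygen bond well advanced does not hold: C3-O5 is the less developed of the two bonds there. The blind forecast that the transition state would be central does not hold: judged by how far the bond changes have come, the transition state is early.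

Do these two bonds change together or one after the other? To answer, compare the place on the path given for each bond. C1-C2 is half changed at 43% of the stretch of the path in which the bonds change, and C3-O5 is half changed at 57% of that stretch. The blind forecast that C3-O5 would change before C1-C2 along the path is one that the numbers lean against: they put C1-C2 ahead, though not by enough on every measure for a firm call.

Next, move on toward the product end and look at the same two contacts once more. 75% into the stretch of the path in which the bonds change, the electronic energy at B3LYP-D3(BJ)/def2-SVP in the gas phase stands at 9.1 kcal/mol below the complex of the two partners; C1-C2 is 1.67 Å long (bond order 0.89), C3-O5 is 1.59 Å long (0.76).

How many stages does the whole path have? The blind forecast that the path would run in one stage holds: the path has a single stage.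

That leaves your question about the height of the saddle point. The calculation gives a barrier in electronic energy above the complex of the two partners at B3LYP-D3(BJ)/def2-SVP in the gas phase that comes to 17.8 kcal/mol. Right beside it stands a barrier in electronic energy above the complex of the two partners at ωB97M-V/def2-TZVP//B3LYP-D3(BJ)/def2-SVP in the gas phase that comes to 19.4 kcal/mol. The blind forecast of 24.0 kcal/mol for the barrier in electronic energy above the complex of the two partners at B3LYP-D3(BJ)/def2-SVP in the gas phase was 6.2 kcal/mol too high.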